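A first thought on seeing the structures starts from the drawing itself: `COC(=O)[C:7]#[N+:5][S-:4].CC(C)(C)C(=O)[CH:2]=[CH2:9]>>COC(=O)[C:7]1=[N:5][S:4][CH2:9][C@@H:2]1C(=O)C(C)(C)C`. The step drawn here, read from left to right, is a 1,3-dipolar cycloaddition of a nitrile sulfide to an alkene. Partner A is `COC(=O)[C:7]#[N+:5][S-:4]`, which bears S4, N5 and C7, and partner B is `[CH2:9]=[CH:2]C(=O)C(C)(C)C`, which bears C2 and C9. In partner A, C7 carries the ester group, N5 bears the formal positive charge and S4 the formal negative charge. In partner B, C2 carries the ketone group and C9 is the terminal methylene. The bonds that form are C7-C2 and S4-C9, and C2-C9 drops to a single bond while C7-N5 drops from a triple to a double bond. The product as drawn holds a five-membered ring.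

The forecaster judged partner A to be a fragile and high-energy dipole that would cost little to distort. It reasoned from this toward the height of the barrier above the complex. The forecaster reasoned that two small atoms should give the shorter partial bond in C7-C2. The forecaster expected S4-C9 to be noticeably longer from the larger radius of sulfur and its softer, longer-range overlap. The forecaster expected both forming bonds to stand far from their final lengths at the transition state. It pictured the dipole as still straight and the alkene as hardly pyramidalized. The forecaster concluded that an early transition state would suit the exothermic closure of a reactive dipole.

The saddle point of the step has a single imaginary frequency of 298i cm-1, and the path has a single stage. For the energies, the level is M06-2X/def2-TZVP//B3LYP-D3(BJ)/def2-SVP in the gas phase and the energies are given in electronic energy, unless something else is named; a barrier is counted from the complex of the two partners. The step as a whole comes with a -44.7 kcal/mol reaction energy in electronic energy between the minima at the two ends of the path at M06-2X/def2-TZVP//B3LYP-D3(BJ)/def2-SVP in the gas phase. The calculation arrives at a barrier in electronic energy above the complex of the two partners at M06-2X/def2-TZVP//B3LYP-D3(BJ)/def2-SVP in the gas phase that comes to 13.6 kcal/mol. The blind forecast of 12.0 kcal/mol for the barrier in electronic energy above the complex of the two partners at M06-2X/def2-TZVP//B3LYP-D3(BJ)/def2-SVP in the gas phase was 1.6 kcal/mol too low, which counts as a hit.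

What goes into that climb can be separated into the reshaping of the partners and their contact. On the reshaping, the electronic distortion energy of partner A at B3LYP-D3(BJ)/def2-SVP in the gas phase, 13.0 kcal/mol, is larger than that of partner B, 6.4 kcal/mol. Between the reshaped partners the calculation places an electronic interaction energy of -19.4 kcal/mol between the two distorted partners at the transition state at B3LYP-D3(BJ)/def2-SVP in the gas phase.

The geometry of the saddle point comes next. The optimised structure has C7-C2 at 2.31 Å at the transition state. The forecast of 2.25 Å for C7-C2 was 0.06 Å too short, which counts as a hit. The sulfur-carbon contact in the same structure is S4-C9 at 2.75 Å. The forecast of 2.45 Å for S4-C9 was 0.30 Å too short. The product end of the path has C7-C2 at 1.53 Å at the product end of the path and S4-C9 at 1.86 Å.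

Lengths of different atom pairs are hard to set side by side, and bond orders offer a common measure. Here, by bond order is meant the Wiberg bond order in the IAO basis, by charge the IAO charge, at B3LYP-D3(BJ)/def2-SVP. The bond order of C7-C2 at the transition state, 0.23, and that of S4-C9, 0.25, are about the same. The bonds already present in the partners show a bond order of 2.15 for C7-N5 at the transition state and a bond order of 1.65 for C2-C9. C7-C2 has covered 24% of the way to its product bond order, and S4-C9 has covered 26% of the way to its product bond order. At the transition state, S4-C9 and C7-C2 are about equally far along, with a synchronicity of 0.96 at the transition state. As for charge, partner A has given up 0.04 e of charge at the transition state, and partner B has taken up 0.04 e of charge at the transition state. On average the two forming bonds stand at 25% of their change in bond order at the transition state. On the place of the saddle point along the path, the blind forecast that the transition state would be early holds: this is an early transition state.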